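Question: for the step `C[C@H:2]1[NH:4][C@H:5]1C=O>>C[CH2:2][NH:4][C+:5]=C[O-]`, what would one predict from the structures alone about the barrier, the lengths of the breaking bonds at the transition state and the position of that transition state, and what does the calculation give for each item?

The forecaster thought of a ring opening joined to a hydrogen shift on seeing the structures. The reactant `C[C@H:2]1[NH:4][C@H:5]1C=O` holds a three-membered ring made of C2, N4 and C5. C2 carries a methyl group. C5 carries the formyl group and H5. In the product `C[CH2:2][NH:4][C+:5]=C[O-]` the ring is gone. Read off the drawing, C2-C5 breaks, C5-H5 breaks and C2-H5 forms, so H5 crosses from one ring carbon to the other. C5 is drawn with a positive formal charge and the oxygen atom with a negative one.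

The forecaster reasoned that the electrons of the ring bond would stay with C2 as it takes up the hydrogen, and that C5 would be left short of electrons. It reasoned that the nitrogen lone pair would support the positive carbon and that the formyl group would take up density. A product with separated charges should, in the forecaster's view, lie above the neutral reactant when no medium surrounds it. The forecaster argued that two demands would add to the cost: a carbon-carbon bond would have to stretch, and a hydrogen would have to move. From both points it expected a costly climb and a transition state that would come late on the path. The forecaster pictured the ring bond as largely broken by the time the hydrogen would commit itself to moving. It expected the old bond to H5 to be clearly stretched but not yet cut, since the forecaster thought of such shifts as passing through a bridged arrangement with a roughly shared hydrogen.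

Now the calculation, geometry before energy. The starting structure has C5-H5 measuring 1.10 Å at the reactant end of the path and C2-C5 measuring 1.51 Å. At the saddle point H5 bridges the two carbon atoms, and the optimised structure has C5-H5 measuring 1.50 Å at the transition state. On this length, the forecast of 1.35 Å for C5-H5 came out 0.15 Å too short, which counts as a hit. The new bond to the hydrogen can be set beside the old one: C2-H5 at the transition state, 1.20 Å, is shorter than C5-H5, 1.50 Å. The ring bond comes next, and the same structure shows C2-C5 measuring 1.82 Å at the transition state. The forecast of 2.05 Å for C2-C5 came out 0.23 Å too long.

The vibration along the path tells which atoms move at the top. The saddle point has a single imaginary frequency of 594i cm-1. Within that mode, C5-H5 makes up 77% of the stretching of the three forming and breaking bonds in the imaginary mode, while C2-H5 makes up 14% of the stretching of the three forming and breaking bonds in the imaginary mode and C2-C5 makes up 9% of the stretching of the three forming and breaking bonds in the imaginary mode.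

How far have the bonds come at this point? A convention is needed for the answer: charges are IAO charges and bond orders are Wiberg bond orders in the IAO basis, at B3LYP-D3(BJ)/def2-SVP. The computed values are C2-H5 with a bond order of 0.62 at the transition state, C5-H5 with a bond order of 0.24 and C2-C5 with a bond order of 0.40. On these values, the guess that the ring bond would break ahead of the hydrogen's move does not hold. H5 also lies further towards C2 than in the forecaster's picture of a roughly shared hydrogen. The bond from nitrogen to the carbon that gives up its hydrogen is drawn single on both sides, and the analysis finds N4-C5 with a bond order of 1.10. Expressed as progress, on average the three forming and breaking bonds stand at 67% of their change in bond order. The measure of evenness is a synchronicity of 0.94 at the transition state, and along the path the bonds change in one stage. Concerning the position on the path, the blind forecast that the transition state would be late holds: the transition state is late.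

The energies remain. Their convention is this: barriers are counted from the minimum at the reactant end of the path; unless something else is named they are given in electronic energy, in the gas phase, at ωB97M-V/def2-TZVP//B3LYP-D3(BJ)/def2-SVP. The two ends of the path are separated by a 22.2 kcal/mol reaction energy in electronic energy between the minima at the two ends of the path at ωB97M-V/def2-TZVP//B3LYP-D3(BJ)/def2-SVP in the gas phase. The climb to the saddle point comes out as a 66.0 kcal/mol barrier in electronic energy above the minimum at the reactant end of the path at ωB97M-V/def2-TZVP//B3LYP-D3(BJ)/def2-SVP in the gas phase. As to its height, the blind forecast of 52.0 kcal/mol for the barrier in electronic energy above the minimum at the reactant end of the path at ωB97M-V/def2-TZVP//B3LYP-D3(BJ)/def2-SVP in the gas phase came out 14.0 kcal/mol too low.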